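Let us begin with what the forecaster could see and what it could not. It could see the structures, the bonds that change, the level of theory and the medium. It could not see a single number from the calculation. You are going to start from the same place, so take a careful look at the step as drawn: `CC(C)C[C:9]1=[CH:1][CH:4]=[CH:3][CH2:7][S:6](=O)(=O)[CH2:5]1>>CC(C)C[C:9](/[CH:1]=[CH:4]\[CH:3]=[CH2:7])=[CH2:5].O=[S:6]=O`.

The step drawn here, read from left to right, is a cheletropic loss of sulfur dioxide from a 2,7-dihydrothiepine 1,1-dioxide to a hexa-1,3,5-triene whose middle double bond is cis along the chain.

What can you read off the drawing? The ring has seven members. S6 sits between the two methylene carbons C5 and C7, and it carries two oxygen atoms. C5 is joined to C9, which bears the isobutyl group, and C7 is joined to C3. Which bonds must go? C7-S6 and C5-S6 both break, and sulfur dioxide leaves. On the way to the triene, C7-C3, C4-C1 and C9-C5 each rise to a double bond, while C3-C4 and C1-C9 each drop to a single bond.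

Now follow the forecaster's reasoning. The forecaster judged the isobutyl group a plain alkyl substituent. It expected that group to stabilise the developing conjugation near C5 slightly, and that C5-S6 would stretch a little further than C7-S6. For a concerted loss, the forecaster expected both carbon-sulfur bonds to stretch well beyond a normal single bond and to stop short of complete separation. The forecaster pictured a central transition state with the carbon framework already flattening toward the triene. What about the height of the climb? The forecaster reasoned that the seven-membered ring must pucker strongly to keep its diene flat. It thought this ring less stable than the five-membered analogue, and it expected a barrier below that of the smaller ring.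

Now you can turn to the calculation, and energy comes first. What follows is electronic energy at ωB97M-V/def2-TZVP on geometries from B3LYP-D3(BJ)/def2-SVP in the gas phase wherever nothing else is named, with each barrier counted from the reactant at its lowest located minimum. For the whole step, the calculation has a reaction energy of 24.9 kcal/mol in electronic energy between the separate, relaxed molecules of the two sides at ωB97M-V/def2-TZVP//B3LYP-D3(BJ)/def2-SVP in the gas phase. The climb comes out as a barrier of 38.0 kcal/mol in electronic energy above the reactant at its lowest located minimum at ωB97M-V/def2-TZVP//B3LYP-D3(BJ)/def2-SVP in the gas phase. The blind forecast of 28.0 kcal/mol for the barrier in electronic energy above the reactant at its lowest located minimum at ωB97M-V/def2-TZVP//B3LYP-D3(BJ)/def2-SVP in the gas phase was 10.0 kcal/mol too low.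

What does the route over that climb look like? The path has a single stage, and its saddle point has a single imaginary frequency of 262i cm-1. Which motion does that mode carry? C7-S6 makes up 38% of the stretching of the two breaking bonds in the imaginary mode, and C5-S6 makes up 62% of the stretching of the two breaking bonds in the imaginary mode.

Next, take the distances one bond at a time. The optimised structures have C7-S6 at 1.84 Å at the reactant end of the path and C7-S6 at 2.51 Å at the transition state. The forecast of 2.35 Å for C7-S6 was 0.16 Å too short. On the other side of sulfur, the path has C5-S6 at 1.84 Å at the reactant end of the path and C5-S6 at 2.25 Å at the transition state. The forecast of 2.42 Å for C5-S6 was 0.17 Å too long. The guess that C5-S6 would stretch a little further than C7-S6 does not hold: C7-S6 is the longer of the two at the transition state.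

Distances alone leave you short of a full description, so you need a second measure. By bond order is meant the Wiberg bond order in the IAO basis, by charge the IAO charge, at B3LYP-D3(BJ)/def2-SVP. The two breaking bonds show a bond order of 0.20 for C7-S6 at the transition state and a bond order of 0.34 for C5-S6. The bonds that end up double carry a bond order of 1.58 for C7-C3, a bond order of 1.53 for C4-C1 and a bond order of 1.42 for C9-C5. Those that end up single carry a bond order of 1.30 for C3-C4 and a bond order of 1.31 for C1-C9.

What about the atoms at the breaking bonds? Sulfur has a charge of 1.91 e on S6 at the reactant end of the path and a charge of 1.47 e on S6 at the transition state. The methylene carbon next to C3 has a charge of -0.44 e on C7 at the reactant end of the path and a charge of -0.30 e on C7 at the transition state. Its partner next to C9 has a charge of -0.44 e on C5 at the reactant end of the path and a charge of -0.35 e on C5 at the transition state.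

How far along is the step at its saddle point? C7-S6 has covered 73% of the way to its product bond order, and C5-S6 has covered 58% of the way to its product bond order. On average the two breaking bonds stand at 66% of their change in bond order, and the calculation reports a synchronicity of 0.89 at the transition state. The blind forecast that the transition state would be central does not hold: the transition state is late.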